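Question: for the ring closure of `[CH2:8]=[C:1](C)[C:2](C)=[O:4]` to `CC1=C(C)OC1`, how high is the barrier at each level applied to the same set of optimised structures?

Answer. One bond has to be made: C8-O4 forms, joining the carbonyl oxygen to the methylene end of the alkene. No bond is cut outright, but three bonds change their order along the chain between these two atoms. C2-O4 drops to a single bond, C1-C8 drops to a single bond, and C2-C1 rises to a double bond. The labelled reaction is `C[C:2](=[O:4])[C:1](C)=[CH2:8]>>C[C:2]1=[C:1](C)[CH2:8][O:4]1`. O4, C2, C1 and C8 lie in one unbroken chain in the starting ketone, so joining its two ends closes a ring. At the saddle point the reacting atoms form a ring of four atoms. C1 and C2 each carry a methyl group, and both methyl groups stay attached throughout.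

The saddle point and the minima on both sides of it were optimised at B3LYP-D3(BJ)/def2-SVP, and every other level is a single point on those structures. Two things are open. How high is the climb from the ketone to the saddle point at each level? And where does the product end of the path lie in energy?

The convention comes before any energy: the level is B3LYP-D3(BJ)/def2-SVP in the gas phase and the energies are given in electronic energy, unless something else is named; a barrier is counted from the minimum at the reactant end of the path.

For the climb, keeping the structures of the saddle point and of the minima on both sides as B3LYP-D3(BJ)/def2-SVP gave them, the barrier in electronic energy above the minimum at the reactant end of the path in the gas phase is 54.2 kcal/mol at B3LYP-D3(BJ)/def2-SVP, 53.4 kcal/mol at B3LYP/def2-SVP, 56.9 kcal/mol at M06-2X/def2-TZVP and 54.4 kcal/mol at ωB97M-V/def2-TZVP.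

The product end is taken next, in the same order of levels. The geometry's own level yields a reaction energy of 26.2 kcal/mol in electronic energy between the minima at the two ends of the path at B3LYP-D3(BJ)/def2-SVP in the gas phase. Leaving out the dispersion term, one obtains a reaction energy of 24.8 kcal/mol in electronic energy between the minima at the two ends of the path at B3LYP/def2-SVP//B3LYP-D3(BJ)/def2-SVP in the gas phase. The third level in the series has a reaction energy of 23.3 kcal/mol in electronic energy between the minima at the two ends of the path at M06-2X/def2-TZVP//B3LYP-D3(BJ)/def2-SVP in the gas phase. The fourth has a reaction energy of 23.9 kcal/mol in electronic energy between the minima at the two ends of the path at ωB97M-V/def2-TZVP//B3LYP-D3(BJ)/def2-SVP in the gas phase.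

Now the shifts of the barrier against the geometry's own level. As for the dispersion term, at B3LYP-D3(BJ)/def2-SVP, in electronic energy, the D3(BJ) dispersion term moves the barrier, counted from the minimum at the reactant end of the path, by 0.8 kcal/mol, which counts as about the same. For the next level, set against B3LYP-D3(BJ)/def2-SVP, M06-2X/def2-TZVP//B3LYP-D3(BJ)/def2-SVP raises the barrier, counted from the minimum at the reactant end of the path, by 2.7 kcal/mol, both in electronic energy in the gas phase. Finally, set against B3LYP-D3(BJ)/def2-SVP, ωB97M-V/def2-TZVP//B3LYP-D3(BJ)/def2-SVP moves the barrier, counted from the minimum at the reactant end of the path, by 0.2 kcal/mol, which counts as about the same, both in electronic energy in the gas phase.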